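`O=C1CC[CH:5]=[C:6]1Br.C[C:3](=[O:10])[O:1][OH:4]`

What has to happen at the bonds? Two bonds from O4 form, C5-O4 and C6-O4, and H4-O10 forms as well. O4-H4 breaks and O4-O1 breaks. In the drawn structures O1-C3 rises to a double bond, while C5-C6 drops to a single bond and C3-O10 drops to a single bond.

The whole step is `O=C1CC[CH:5]=[C:6]1Br.C[C:3](=[O:10])[O:1][OH:4]>>O=C1CC[C@H:5]2[C@:6]1(Br)[O:4]2.C[C:3]([OH:10])=[O:1]`. The alkene partner `O=C1CC[CH:5]=[C:6]1Br` is a five-membered ring that holds a ketone group, with bromine on C6 and a hydrogen on C5. The peracid `C[C:3](=[O:10])[O:1][OH:4]` hands over its outer oxygen O4. That oxygen ends in the three-membered ring of `O=C1CC[C@H:5]2[C@:6]1(Br)[O:4]2`, and what remains of the peracid, with the former H4 now on O10, leaves as `C[C:3]([OH:10])=[O:1]`.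

What has to be known before any barrier is quoted? Where the geometries come from. The saddle point and the minima on both sides were optimised at B3LYP-D3(BJ)/def2-SVP in the gas phase; every other level named below is a single point on those same structures. The convention comes next: energies are given in electronic energy at B3LYP-D3(BJ)/def2-SVP in the gas phase, unless something else is named, and a barrier is counted from the separated molecules.

How high is the saddle point at the level of the geometries? The calculation finds a 14.2 kcal/mol barrier in electronic energy above the separated molecules at B3LYP-D3(BJ)/def2-SVP in the gas phase.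

Is that number safe to carry to another level? How far does it differ from one level to the next? Take the levels one by one. The single points yield an 18.6 kcal/mol barrier in electronic energy above the separated molecules at B3LYP/def2-SVP//B3LYP-D3(BJ)/def2-SVP in the gas phase. Next stands a 13.7 kcal/mol barrier in electronic energy above the separated molecules at B3LYP-D3(BJ)/6-31G(d)//B3LYP-D3(BJ)/def2-SVP in the gas phase. A further level returns a 28.5 kcal/mol barrier in electronic energy above the separated molecules at M06-2X/6-31G(d)//B3LYP-D3(BJ)/def2-SVP in the gas phase. With a different basis set and method comes a 20.2 kcal/mol barrier in electronic energy above the separated molecules at PBE0-D3(BJ)/def2-TZVP//B3LYP-D3(BJ)/def2-SVP in the gas phase. The list of barriers closes with a 27.8 kcal/mol barrier in electronic energy above the separated molecules at ωB97X-D/def2-TZVP//B3LYP-D3(BJ)/def2-SVP in the gas phase.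

And what does the step release, by the same levels? On the optimised structures the result is a -42.3 kcal/mol reaction energy in electronic energy between the separate, relaxed molecules of the two sides at B3LYP-D3(BJ)/def2-SVP in the gas phase. The single points bring a -42.0 kcal/mol reaction energy in electronic energy between the separate, relaxed molecules of the two sides at B3LYP/def2-SVP//B3LYP-D3(BJ)/def2-SVP in the gas phase and a -40.6 kcal/mol reaction energy in electronic energy between the separate, relaxed molecules of the two sides at B3LYP-D3(BJ)/6-31G(d)//B3LYP-D3(BJ)/def2-SVP in the gas phase. Then come a -48.7 kcal/mol reaction energy in electronic energy between the separate, relaxed molecules of the two sides at M06-2X/6-31G(d)//B3LYP-D3(BJ)/def2-SVP in the gas phase, a -44.3 kcal/mol reaction energy in electronic energy between the separate, relaxed molecules of the two sides at PBE0-D3(BJ)/def2-TZVP//B3LYP-D3(BJ)/def2-SVP in the gas phase and a -44.9 kcal/mol reaction energy in electronic energy between the separate, relaxed molecules of the two sides at ωB97X-D/def2-TZVP//B3LYP-D3(BJ)/def2-SVP in the gas phase.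

Now the question a sceptic cares about: what is each shift of the barrier against the level of the geometries? The levels are taken in the same order. In electronic energy in the gas phase, the change from B3LYP-D3(BJ)/def2-SVP to B3LYP/def2-SVP//B3LYP-D3(BJ)/def2-SVP raises the barrier, counted from the separated molecules, by 4.4 kcal/mol. In electronic energy in the gas phase, the change from B3LYP-D3(BJ)/def2-SVP to B3LYP-D3(BJ)/6-31G(d)//B3LYP-D3(BJ)/def2-SVP moves the barrier, counted from the separated molecules, by 0.5 kcal/mol, which counts as about the same. In electronic energy in the gas phase, the change from B3LYP-D3(BJ)/def2-SVP to M06-2X/6-31G(d)//B3LYP-D3(BJ)/def2-SVP raises the barrier, counted from the separated molecules, by 14.3 kcal/mol. In electronic energy in the gas phase, the change from B3LYP-D3(BJ)/def2-SVP to PBE0-D3(BJ)/def2-TZVP//B3LYP-D3(BJ)/def2-SVP raises the barrier, counted from the separated molecules, by 5.9 kcal/mol. In electronic energy in the gas phase, the change from B3LYP-D3(BJ)/def2-SVP to ωB97X-D/def2-TZVP//B3LYP-D3(BJ)/def2-SVP raises the barrier, counted from the separated molecules, by 13.6 kcal/mol.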